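Which bonds change in the step `C=[C:2]=[N:6]C.O/[CH:8]=[CH:1]\[NH2:5]>>[H]/[N:5]=[CH:1]/[CH:8](O)[C:2](=C)[NH:6]C`, and how do its barriers from two kinds of calculation on one set of geometries stand among those of its class?

As drawn, `C=[C:2]=[N:6]C` is a ketenimine: its central carbon C2 stands between a methylene end and N6, and N6 carries a methyl group. The partner `[NH2:5]/[CH:1]=[CH:8]\O` is an alkene with a hydroxyl group on C8 and an amino group on C1; N5 is the amino nitrogen, and H5 is one of its two hydrogens. The steps of one class all share one pattern of changing bonds between the same elements; in this step a carbon-carbon bond forms, a hydrogen-nitrogen bond forms, a hydrogen-nitrogen bond breaks, a carbon-nitrogen single bond becomes a double bond, a carbon-carbon double bond becomes a single bond and a carbon-nitrogen double bond becomes a single bond; the members are steps that start from two molecules, taken from a public data set and computed anew. For the class it counts which bonds change and which of them share an atom, nothing else in the molecules; no member has more than 10 non-hydrogen atoms.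

C8 and C1 carry one hydrogen each, and C2 carries none. The two molecules join where C2-C8 forms. H5 passes from one nitrogen to the other: N5-H5 breaks and N6-H5 forms. In the same step C8-C1 drops to a single bond, N5-C1 rises to a double bond, and N6-C2 drops to a single bond. At the saddle point the reacting atoms C2, C8, C1, N5, H5 and N6 make up a ring of six atoms. The product `[H]/[N:5]=[CH:1]/[CH:8](O)[C:2](=C)[NH:6]C` is an imine at C1 and N5, with one hydrogen left on N5; C8 now bears the hydroxyl group, a hydrogen, C1 and C2, and N6 bears the former H5, the methyl group and C2.

Barriers from the separated molecules, in electronic energy, in the gas phase, on geometries optimised at B3LYP-D3(BJ)/def2-SVP. From B3LYP/def2-SVP to B3LYP-D3(BJ)/def2-SVP this step's barrier goes from 25.0 kcal/mol to 17.8 kcal/mol: by -7.2 kcal/mol. For that change the class's median is -7.0 kcal/mol over 34 steps computed alike; eight of ten lie between -7.8 kcal/mol and -5.3 kcal/mol; this step lies inside that span. A next step of this class computed alike: its barrier at B3LYP/def2-SVP plus the class's median, give or take 1.7 kcal/mol, is what to expect at B3LYP-D3(BJ)/def2-SVP: it held in eight of ten or more of these steps. With nothing added this step's barriers at B3LYP/def2-SVP and at B3LYP-D3(BJ)/def2-SVP lie 7.2 kcal/mol apart; adding the median gives 18.0 kcal/mol and leaves 0.2 kcal/mol: within the allowance. This step is itself among the 34 steps counted.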